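Which bonds change in `C[B:8](C)[CH2:5][C:9](c1ccoc1)=[O:1]>>C[B:8](C)[O:1][C:9](c1ccoc1)=[CH2:5]`, and what does each reacting atom carry on either side of the arrow?

Start with the two bonds that have to be made and broken: B8-O1 forms and B8-C5 breaks. The step drawn here, read from left to right, is a 1,3-shift of boron from carbon to oxygen in an alpha-boryl ketone.

Now take the reactant atom by atom along its chain. B8 is a three-coordinate boron carrying two methyl groups and C5, and those three carbons are its sole neighbours. C5 is a methylene carbon with two hydrogens, and it stands between B8 and C9. C9 is the carbonyl carbon: it is joined to C5, it is double-bonded to O1, and its third neighbour is a carbon of the furan ring. That ring has five members, four carbons and one oxygen, and C9 is attached at a ring carbon one atom removed from the ring oxygen. O1 has C9 as its sole neighbour in the reactant. No atom in the drawing bears a formal charge.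

B8 and O1 stand at the two ends of this chain, with C5 and C9 between them. The two bonds in the middle change as well: C5-C9 rises to a double bond, and C9-O1 drops to a single bond.

New in the product are the B8-O1 bond and the C5-C9 double bond: B8 now bears O1 and its two methyl groups, O1 links B8 to C9, and C5 is a terminal methylene with no boron on it. The furan ring and the two methyl groups stay as drawn on both sides of the arrow.

Counted from the reactant at its lowest located minimum; in this class one molecule passes through the saddle point; all at B3LYP-D3(BJ)/def2-SVP in the gas phase, the geometries and harmonic frequencies too. Zero-point energy is what a molecule's vibrations keep at absolute zero; a barrier takes in its change from starting point to saddle point. 9.4 kcal/mol in electronic energy, 9.3 kcal/mol with zero-point energy: a correction of -0.1 kcal/mol. Over 59 counted reactions of the class: a median of -0.8 kcal/mol, -2.0 kcal/mol to -0.1 kcal/mol for four in five. For a further reaction of the class: its electronic barrier less 0.8 kcal/mol, margin 1.2 kcal/mol: enough in at least four of five counted reactions. Here: 8.6 kcal/mol with the median correction, 9.3 kcal/mol by the calculation: 0.7 kcal/mol apart, inside the margin.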